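I start with the ring of atoms in which the bonds change, and I read it off the drawing: `C1CC1[N+:2](=[CH2:5])[O-:7].COC[CH:1]=[S:6]>>COC[C@H:1]1[O:7][N:2](C2CC2)[CH2:5][S:6]1`. The product ring holds five atoms: C1, O7, N2, C5 and S6. As drawn, from left to right, this step is a 1,3-dipolar cycloaddition of a nitrone to a thiocarbonyl group. Partner A is `[CH2:5]=[N+:2]([O-:7])C1CC1`, which bears N2, C5 and O7, and partner B is `COC[CH:1]=[S:6]`, which bears C1 and S6. Now the bookkeeping. Two bonds form: C5-S6 and O7-C1. C5-N2 drops to a single bond. S6-C1 drops to a single bond. Next, the groups. The methoxymethyl group stands on C1, a reacting carbon. The three-membered carbon ring stands on N2. C5 carries two hydrogens.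

I have open questions. What do the new bonds look like at the saddle point? Is one new bond further along than the other? Which partner gives electrons? What does the bending cost? How high is the barrier, and where does the step end?

I take the geometry. The saddle point has a single imaginary frequency of 219i cm-1. The new bonds measure 2.51 Å for C5-S6 and 2.04 Å for O7-C1 at the transition state. For comparison, the closed ring has C5-S6 at 1.87 Å at the product end of the path and O7-C1 at 1.45 Å.

I need bond orders now. Bond orders are Wiberg bond orders in the IAO basis and charges are IAO charges, at B3LYP-D3(BJ)/def2-SVP. The bond order of C5-S6 at the transition state, 0.32, is smaller than that of O7-C1, 0.38. C5-S6 stands at 29% of its change in bond order at the transition state, and O7-C1 stands at 34% of its change in bond order. I commit to the plain statement: at the transition state, O7-C1 and C5-S6 are about equally far along. The old bonds carry C5-N2 with a bond order of 1.45 at the transition state, S6-C1 with a bond order of 1.51 and N2-O7 with a bond order of 1.19. Where does that place the saddle point? The transition state is early, and along the path the bonds change in one stage.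

On to the electrons. Partner A has given up 0.12 e of charge at the transition state, and partner B has taken up 0.12 e of charge at the transition state. The frontier orbitals go with that: the gap from the HOMO of partner B to the LUMO of partner A at B3LYP-D3(BJ)/def2-SVP, 5.4 eV, is larger than the gap from the HOMO of partner A to the LUMO of partner B at B3LYP-D3(BJ)/def2-SVP, 3.7 eV.

Energies come next, and here the level is PBE0-D3(BJ)/def2-TZVP//B3LYP-D3(BJ)/def2-SVP in the gas phase, energies are told in electronic energy and a barrier is measured from the separated molecules, save where something else is named. What does bending each partner cost? The electronic distortion energy of partner A at B3LYP-D3(BJ)/def2-SVP in the gas phase, 7.5 kcal/mol, and that of partner B, 6.6 kcal/mol, are about the same. What do the two bent partners do to each other? The calculation finds an electronic interaction energy of -22.8 kcal/mol between the two distorted partners at the transition state at B3LYP-D3(BJ)/def2-SVP in the gas phase.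

Now the height. The calculation gives a barrier that comes to -6.0 kcal/mol above the separated molecules, in electronic energy at PBE0-D3(BJ)/def2-TZVP//B3LYP-D3(BJ)/def2-SVP in the gas phase. Beside it stands a barrier that comes to 1.7 kcal/mol above the complex of the two partners, in electronic energy at PBE0-D3(BJ)/def2-TZVP//B3LYP-D3(BJ)/def2-SVP in the gas phase. The minus sign means that the saddle point lies below the separated molecules, which first bind to a complex 7.7 kcal/mol below them. Where does the step end? I close the ring with a reaction energy that comes to -36.1 kcal/mol between the separate, relaxed molecules of the two sides, in electronic energy at PBE0-D3(BJ)/def2-TZVP//B3LYP-D3(BJ)/def2-SVP in the gas phase.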